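What can be read off the drawing before any energy is asked for? The diene `C/[CH:1]=[CH:4]/[CH:5]=[CH:2]/Cl` carries a methyl group on C1 and a chlorine on C2, its two chain ends. The partner `[CH2:7]=[CH:8]C=O` has its aldehyde group on C8, while C7 is a plain methylene end. C1-C7 forms and C2-C8 forms, so a ring of six carbons closes in `C[C@H]1C=C[C@@H](Cl)[C@@H](C=O)C1`, with the chlorine and the aldehyde group on neighbouring ring atoms.

How high should the climb be? The forecaster reasoned that substituents on both chain ends would have to pass the incoming partner. It reasoned that joining the chlorine-bearing end to the aldehyde-bearing carbon would suit the methyl group poorly, so the barrier should lie somewhat above that of an unsubstituted diene. For the reaction energy, the forecaster argued that trading two pi bonds for two sigma bonds should release energy. It thought that lost conjugation of chlorine and aldehyde would trim that release.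

A number needs its convention: the level is ωB97M-V/def2-TZVP//B3LYP-D3(BJ)/def2-SVP in the gas phase and the energies are given in electronic energy, unless something else is named; a barrier is counted from the separated molecules. With that fixed, the saddle point stands as a 16.7 kcal/mol barrier in electronic energy above the separated molecules at ωB97M-V/def2-TZVP//B3LYP-D3(BJ)/def2-SVP in the gas phase. On the height of the climb, the blind forecast of 21.0 kcal/mol for the barrier in electronic energy above the separated molecules at ωB97M-V/def2-TZVP//B3LYP-D3(BJ)/def2-SVP in the gas phase lies 4.3 kcal/mol over the calculated value. The blind forecast of -30.0 kcal/mol for the reaction energy in electronic energy between the separate, relaxed molecules of the two sides at ωB97M-V/def2-TZVP//B3LYP-D3(BJ)/def2-SVP in the gas phase lies 14.5 kcal/mol over the calculated value.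

Which other numbers describe the same saddle point? Vibrations come next: going from electronic energy to electronic energy with zero-point energy at B3LYP-D3(BJ)/def2-SVP in the gas phase raises the barrier, counted from the separated molecules, by 2.2 kcal/mol. The enthalpy of activation is the difference in heat content between the saddle point and the starting molecules, thermal terms included. For this step the calculation finds that going from electronic energy to enthalpy at B3LYP-D3(BJ)/def2-SVP in the gas phase raises the barrier, counted from the separated molecules, by 1.2 kcal/mol. What does free energy do to the count? Here going from electronic energy to free energy (harmonic, 1 atm) at B3LYP-D3(BJ)/def2-SVP in the gas phase raises the barrier, counted from the separated molecules, by 15.6 kcal/mol. With the low modes treated differently, going from electronic energy to free energy (low modes after Grimme, 1 atm) at B3LYP-D3(BJ)/def2-SVP in the gas phase raises the barrier, counted from the separated molecules, by 15.8 kcal/mol. What remains to be known is the standard state, and with it changed the computed result is a 30.4 kcal/mol barrier in free energy (harmonic, 1 M) above the separated molecules at ωB97M-V/def2-TZVP//B3LYP-D3(BJ)/def2-SVP in the gas phase.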